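What does "the barrier" of this step really mean, and how high is it?

Let us begin with the drawing: `C[Si](C)(C)O[C:4]1=[CH:7][CH:2]=[CH:5][C@@H:1]1[SiH3:6]>>C[Si](C)(C)O[C@@:4]1([SiH3:6])[CH:7]=[CH:2][CH:5]=[CH:1]1`. The ring has five carbons. In the reactant C1 is the saturated ring carbon, and it carries the silyl group, Si6, and one hydrogen. Its ring neighbour C4 carries the trimethylsilyloxy group and is doubly bonded to C7. The second double bond of the ring is C2-C5. Reading across to the product, Si6-C4 forms and Si6-C1 breaks. C4 then carries both the silyl group and the trimethylsilyloxy group. C1-C5 and C7-C2 each rise to a double bond, while C4-C7 and C2-C5 each drop to a single bond.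

The step drawn here, read from left to right, is a [1,5]-sigmatropic shift of a silyl group around a cyclopentadiene ring.

The forecaster pictured the silicon bridging C1 and C4 on the way across. The forecaster reasoned that a large silicon with long, polarisable bonds to carbon would tolerate that geometry well. One would expect a barrier distinctly lower than for a hydrogen or alkyl migration on the same ring. The forecaster judged that the oxygen on C4 would change the barrier little in either direction. For the energy of the whole step, the forecaster reasoned that the oxygen lone pair would lose its conjugation with the diene. It thought that two large groups on one quaternary carbon would add a cost, and it thought that a silicon next to the oxygen-bearing carbon would give a little back. On balance the product should lie above the reactant.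

Now to your question, and first to the convention. What follows is electronic energy at ωB97M-V/def2-TZVP on geometries from B3LYP-D3(BJ)/def2-SVP in the gas phase wherever nothing else is named, with each barrier counted from the reactant at its lowest located minimum. On that footing the step has a barrier in electronic energy above the reactant at its lowest located minimum at ωB97M-V/def2-TZVP//B3LYP-D3(BJ)/def2-SVP in the gas phase that comes to 18.3 kcal/mol. The blind forecast of 16.0 kcal/mol for the barrier in electronic energy above the reactant at its lowest located minimum at ωB97M-V/def2-TZVP//B3LYP-D3(BJ)/def2-SVP in the gas phase came out 2.3 kcal/mol too low.

The same saddle point carries other numbers once the method changes. Keeping the structures of the saddle point and of the minima on both sides as B3LYP-D3(BJ)/def2-SVP gave them, the barrier in electronic energy above the reactant at its lowest located minimum in the gas phase is 19.9 kcal/mol at B3LYP-D3(BJ)/def2-SVP, 19.4 kcal/mol at B3LYP-D3(BJ)/def2-TZVP, 17.4 kcal/mol at M06-2X/def2-TZVP, 19.6 kcal/mol at ωB97X-D/def2-TZVP and 18.3 kcal/mol at ωB97M-V/def2-TZVP. Each of these can be held against the level that supplied the structures. Going from B3LYP-D3(BJ)/def2-SVP to B3LYP-D3(BJ)/def2-TZVP//B3LYP-D3(BJ)/def2-SVP, in electronic energy in the gas phase, moves the barrier, counted from the reactant at its lowest located minimum, by 0.5 kcal/mol, which counts as about the same. In the next comparison, going from B3LYP-D3(BJ)/def2-SVP to M06-2X/def2-TZVP//B3LYP-D3(BJ)/def2-SVP, in electronic energy in the gas phase, lowers the barrier, counted from the reactant at its lowest located minimum, by 2.5 kcal/mol. For the third, going from B3LYP-D3(BJ)/def2-SVP to ωB97X-D/def2-TZVP//B3LYP-D3(BJ)/def2-SVP, in electronic energy in the gas phase, moves the barrier, counted from the reactant at its lowest located minimum, by 0.3 kcal/mol, which counts as about the same.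

The medium is the last thing varied in the calculation. Going from the gas phase to a conductor-like polarizable continuum model of acetonitrile at B3LYP-D3(BJ)/def2-SVP, in electronic energy, moves the barrier, counted from the reactant at its lowest located minimum, by 0.2 kcal/mol, which counts as about the same. Next, going from the gas phase to the SMD (solvation model based on density) continuum model of acetonitrile at B3LYP-D3(BJ)/def2-SVP, in electronic energy, moves the barrier, counted from the reactant at its lowest located minimum, by 0.1 kcal/mol, which counts as about the same. With the second solvent, going from the gas phase to a conductor-like polarizable continuum model of toluene at B3LYP-D3(BJ)/def2-SVP, in electronic energy, moves the barrier, counted from the reactant at its lowest located minimum, by 0.1 kcal/mol, which counts as about the same. Finally, going from the gas phase to the SMD (solvation model based on density) continuum model of toluene at B3LYP-D3(BJ)/def2-SVP, in electronic energy, moves the barrier, counted from the reactant at its lowest located minimum, by 0.1 kcal/mol, which counts as about the same.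

That leaves where the step leads. The step has a reaction energy in electronic energy between the minima at the two ends of the path at ωB97M-V/def2-TZVP//B3LYP-D3(BJ)/def2-SVP in the gas phase that comes to 9.8 kcal/mol. The starting level gives a reaction energy in electronic energy between the minima at the two ends of the path at B3LYP-D3(BJ)/def2-SVP in the gas phase that comes to 10.4 kcal/mol. The two sides also show a reaction energy in electronic energy between the separate, relaxed molecules of the two sides at ωB97M-V/def2-TZVP//B3LYP-D3(BJ)/def2-SVP in the gas phase that comes to 9.8 kcal/mol. The blind forecast of 4.0 kcal/mol for the reaction energy in electronic energy between the separate, relaxed molecules of the two sides at ωB97M-V/def2-TZVP//B3LYP-D3(BJ)/def2-SVP in the gas phase came out 5.8 kcal/mol too low.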